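The two partners can be read atom by atom. In `c1ccc([C:6]#[N+:4][S-:5])cc1` the phenyl ring sits on C6, C6 is triple-bonded to N4, and N4 carries S5 at the end of the chain, with the formal plus on N4 and the formal minus on S5. In `CC(=O)OC[C:3]#[C:9]C` the triple bond joins C3 and C9. C3 bears the acetoxymethyl group, a methylene linked through oxygen to an acetyl unit, and C9 bears a methyl group. Both alkyne carbons thus carry a saturated carbon, and neither is bonded directly to oxygen.

S5 and C6 are the two ends that must meet the alkyne, and they can meet it in two ways. Path 1 is `c1ccc([C:6]#[N+:4][S-:5])cc1.CC(=O)OC[C:3]#[C:9]C>>CC(=O)OC[c:3]1[s:5][n:4][c:6](-c2ccccc2)[c:9]1C`, in which S5-C3 forms and C6-C9 forms. Path 2 is `c1ccc([C:6]#[N+:4][S-:5])cc1.CC(=O)OC[C:3]#[C:9]C>>CC(=O)OC[c:3]1[c:6](-c2ccccc2)[n:4][s:5][c:9]1C`, in which S5-C9 forms and C6-C3 forms. Each path makes two bonds, and each product holds a five-membered ring of one sulfur, one nitrogen and three carbons. In both products C6-N4 and C3-C9 stand in that ring. The product of path 1 has the acetoxymethyl group on the ring carbon next to sulfur and the methyl group next to the phenyl-bearing carbon. In the product of path 2 these two groups trade places.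

The forecaster reasoned that sulfur would be the nucleophilic end of the dipole. The forecaster reasoned that the acetoxymethyl group would withdraw electron density through its oxygen. The forecaster inferred that C3 should then be poorer in electrons than C9 and that the methyl group should feed C9, but this is probably mistaken, as both groups tend to shift the triple bond's electrons toward C3. On the forecaster's premise, sulfur should seek C3, and C6 should close onto C9. The forecaster argued that the phenyl ring would have to approach the carbon with the larger group in path 2. In path 1 it would face only a methyl group. The forecaster expected that path 1 would have the lower barrier.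

What follows is electronic energy at ωB97M-V/def2-TZVP on geometries from B3LYP-D3(BJ)/def2-SVP in the gas phase, with each barrier counted from the separated molecules, wherever nothing else is named. The blind forecast that path 1 would have the lower barrier does not hold: the barrier in electronic energy above the separated molecules at ωB97M-V/def2-TZVP//B3LYP-D3(BJ)/def2-SVP in the gas phase on path 1, 12.1 kcal/mol, and that on path 2, 11.2 kcal/mol, are about the same. In numbers, the barrier in electronic energy above the separated molecules at ωB97M-V/def2-TZVP//B3LYP-D3(BJ)/def2-SVP in the gas phase of path 2 and that of path 1 lie 0.9 kcal/mol apart, which counts as about the same. On this comparison, path 2 and path 1 lie too close to name a winner.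

The next question is how each ring is taking shape at its saddle point. By bond order is meant the Wiberg bond order in the IAO basis, by charge the IAO charge, at B3LYP-D3(BJ)/def2-SVP. The transition state is early in both paths. How far has each new bond come within its own path? At the transition state of path 1, S5-C3 and C6-C9 are about equally far along, and S5-C9 and C6-C3 are about equally far along at the transition state of path 2. Set side by side, the two paths are about the same in the mean share of their change in bond order that the two forming bonds have made, the charge on C6, the charge on S5 and the synchronicity, all at the transition state.

The difference lies at the carbons of the former alkyne. Path 1 shows a charge of -0.08 e on C9 at the transition state of path 1 and a charge of -0.06 e on C3. Path 2 shows a charge of -0.12 e on C3 at the transition state of path 2 and a charge of -0.01 e on C9.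

Past the saddle points stand the two ring products, `CC(=O)OCc1snc(-c2ccccc2)c1C` and `CC(=O)OCc1c(-c2ccccc2)nsc1C`. The reaction energy in electronic energy between the separate, relaxed molecules of the two sides at ωB97M-V/def2-TZVP//B3LYP-D3(BJ)/def2-SVP in the gas phase on path 1, -84.3 kcal/mol, is higher than that on path 2, -86.3 kcal/mol.

One further pair of barriers remains for the reader to set beside the first. The barrier in electronic energy above the separated molecules at B3LYP-D3(BJ)/def2-SVP in the gas phase on path 2, 6.9 kcal/mol, is lower than that on path 1, 8.6 kcal/mol.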